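`CC(C)[C@@H:5]([CH2:3][CH:2]=[CH2:1])[CH:7]=[CH2:6]>>CC(C)/[CH:5]=[CH:7]/[CH2:6][CH2:1][CH:2]=[CH2:3]` and `CS[C@H:5]([CH2:3][CH:2]=[CH2:1])[CH:7]=[CH2:6]>>CS/[CH:5]=[CH:7]/[CH2:6][CH2:1][CH:2]=[CH2:3]`.

The pair shown is made of two reactions of a single class: from left to right as drawn, a Cope rearrangement each time.

The single change between the two structures is the group on C5: an isopropyl group in the isopropyl member, a methylthio group in the methylthio member. On the left-hand side of each reaction stands an open-chain diene in which C5 carries this group, a hydrogen, the chain C3, C2, C1 with its double bond between C1 and C2, and the vinyl unit with its double bond between C7 and C6. On the right-hand side stands an open-chain diene with the chain C5, C7, C6, C1, C2, C3. In both members C1-C6 is a new bond and C3-C5 is lost. C2-C3 and C5-C7 each rise to a double bond; C1-C2 and C7-C6 each drop to a single bond. On both sides the group is bonded directly to C5, an atom whose bonds change: the isopropyl group through its central carbon, the methylthio group through sulfur.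

A difference of 1.0 kcal/mol or less is too close to call; above that, the lower reaction energy is the more negative or less positive one; neither the kind of energy nor the medium changes: each number is an electronic reaction energy in the gas phase; reactants and products keep the structures optimised at B3LYP-D3(BJ)/def2-SVP, at whichever level their energy is computed; either member's reaction energy is a difference between the reactant and the product, each at its lowest located minimum: right-hand side less left-hand side.

The isopropyl member's reaction energy at B3LYP/def2-SVP amounts to -5.6 kcal/mol, the methylthio member's to -4.2 kcal/mol, so that the isopropyl member lies 1.4 kcal/mol lower.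

The reaction energies at B3LYP-D3(BJ)/def2-SVP are -2.6 kcal/mol (the isopropyl member) and -2.4 kcal/mol (the methylthio member); with a difference of 0.2 kcal/mol no lower member is named.

The difference, the methylthio member's reaction energy less the isopropyl member's, is itself a reaction energy: that of a formal exchange, the methylthio member's reaction run forwards and the isopropyl member's run backwards.

The isopropyl member's reaction energy shifts by +3.0 kcal/mol between B3LYP/def2-SVP and B3LYP-D3(BJ)/def2-SVP; the methylthio member's shifts by +1.8 kcal/mol; the difference reads +1.4 kcal/mol at B3LYP/def2-SVP and +0.2 kcal/mol at B3LYP-D3(BJ)/def2-SVP and so changes by 1.2 kcal/mol.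

For 249 pairs from 192 reactions of the class, a reaction energy shifts by 1.2 kcal/mol in the median, a difference by 0.9 kcal/mol (sizes only); eight in ten differences change by 1.7 kcal/mol at most; 201 pairs can be ranked at B3LYP/def2-SVP, and at B3LYP-D3(BJ)/def2-SVP the ranking is unchanged in 160, reversed in 2 and lost, as too close, in 39; this pair was itself counted.

If a further pair from the class is to be judged, the difference at B3LYP/def2-SVP is kept as the estimate at B3LYP-D3(BJ)/def2-SVP, with 1.7 kcal/mol either way covering eight cases out of ten; of the 201 ranked pairs the ranking survives in 160; for a single reaction energy the median shift is 1.2 kcal/mol, above the difference's 0.9 kcal/mol yet under two times that; agreement between the two settings is counted; the accuracy of either level is a separate matter.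

This pair: a change of 1.2 kcal/mol in the difference, within the 1.7 kcal/mol that covers eight pairs in ten; and a ranking is possible at B3LYP/def2-SVP (the isopropyl member lower) but not at B3LYP-D3(BJ)/def2-SVP.

How often such an estimate holds was counted on some computed cases of the class; for further cases it may hold less often.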